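What is the barrier of the step `COC(OC)[C@@H]1C[C@H:8]2[N:2]=[N:1][C@:4]1(C)[N:5]=[N:7]2>>COC(OC)[C@@H]1C[CH:8]=[N:2][N:1]=[C:4]1C.[N:7]#[N:5]`, and how does its number depend on the kind of energy, the level and the medium quoted?

C4 carries a methyl group and is bonded to N1 and N5. C8 carries one hydrogen and is bonded to N2 and N7. The ring neighbour of C4 bears the dimethoxymethyl group, and a methylene group joins that carbon to C8. Two nitrogen-nitrogen double bonds, N2-N1 and N5-N7, span C4 and C8. C4-N5 and N7-C8 break, and N5 and N7 leave as dinitrogen. C4-N1 and C8-N2 each rise to a double bond, N5-N7 rises to a triple bond, and N2-N1 drops to a single bond.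

As drawn, from left to right, this step is a retro-Diels-Alder loss of dinitrogen from the bicyclic adduct of an azine and an alkene.

The forecaster judged the carbon-nitrogen single bonds of the bicyclic frame to be weak. It reasoned that N5 and N7 would only need to tighten their bond. The forecaster expected a smooth electronic reorganisation that would push the barrier down. It also expected a strongly downhill reaction. It reasoned that dinitrogen and a conjugated ring would outweigh the loss of two carbon-nitrogen single bonds.

Now to the answer: energies are given in electronic energy at ωB97M-V/def2-TZVP//B3LYP-D3(BJ)/def2-SVP in the gas phase, unless something else is named, and a barrier is counted from the reactant at its lowest located minimum. The calculation gives a barrier of 13.6 kcal/mol in electronic energy above the reactant at its lowest located minimum at ωB97M-V/def2-TZVP//B3LYP-D3(BJ)/def2-SVP in the gas phase. The blind forecast of 22.0 kcal/mol for the barrier in electronic energy above the reactant at its lowest located minimum at ωB97M-V/def2-TZVP//B3LYP-D3(BJ)/def2-SVP in the gas phase lies 8.4 kcal/mol over the calculated value.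

Zero-point energy comes next, with a barrier of 11.8 kcal/mol in electronic energy with zero-point energy above the reactant at its lowest located minimum at ωB97M-V/def2-TZVP//B3LYP-D3(BJ)/def2-SVP in the gas phase. Enthalpy brings a barrier of 12.1 kcal/mol in enthalpy above the reactant at its lowest located minimum at ωB97M-V/def2-TZVP//B3LYP-D3(BJ)/def2-SVP in the gas phase. Free energy brings a barrier of 11.3 kcal/mol in free energy (harmonic, 1 atm) above the reactant at its lowest located minimum at ωB97M-V/def2-TZVP//B3LYP-D3(BJ)/def2-SVP in the gas phase. The treatment of the low modes gives a barrier of 11.4 kcal/mol in free energy (low modes after Grimme, 1 atm) above the reactant at its lowest located minimum at ωB97M-V/def2-TZVP//B3LYP-D3(BJ)/def2-SVP in the gas phase. For a dissolved species the standard state of a free energy is unit molar concentration, and for a gas it is unit pressure. The molar standard state gives a barrier of 11.3 kcal/mol in free energy (harmonic, 1 M) above the reactant at its lowest located minimum at ωB97M-V/def2-TZVP//B3LYP-D3(BJ)/def2-SVP in the gas phase and a barrier of 11.4 kcal/mol in free energy (low modes after Grimme, 1 M) above the reactant at its lowest located minimum at ωB97M-V/def2-TZVP//B3LYP-D3(BJ)/def2-SVP in the gas phase.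

The same geometries can also be scored by other methods. The barrier in electronic energy above the reactant at its lowest located minimum in the gas phase, always with the saddle point and the minima on both sides as optimised at B3LYP-D3(BJ)/def2-SVP, comes to 10.4 kcal/mol at B3LYP-D3(BJ)/def2-SVP, 9.2 kcal/mol at B3LYP-D3(BJ)/def2-TZVP, 14.9 kcal/mol at ωB97X-D/def2-SVP and 13.6 kcal/mol at ωB97M-V/def2-TZVP. Two of these compare directly with the level of the geometry. Set against B3LYP-D3(BJ)/def2-SVP, B3LYP-D3(BJ)/def2-TZVP//B3LYP-D3(BJ)/def2-SVP lowers the barrier, counted from the reactant at its lowest located minimum, by 1.2 kcal/mol, both in electronic energy in the gas phase. Set against B3LYP-D3(BJ)/def2-SVP, ωB97X-D/def2-SVP//B3LYP-D3(BJ)/def2-SVP raises the barrier, counted from the reactant at its lowest located minimum, by 4.5 kcal/mol, both in electronic energy in the gas phase.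

Continuum solvent comes last. Going from the gas phase to a conductor-like polarizable continuum model of acetonitrile at B3LYP-D3(BJ)/def2-SVP, in electronic energy, moves the barrier, counted from the reactant at its lowest located minimum, by 0.1 kcal/mol, which counts as about the same. Going from the gas phase to the SMD (solvation model based on density) continuum model of acetonitrile at B3LYP-D3(BJ)/def2-SVP, in electronic energy, moves the barrier, counted from the reactant at its lowest located minimum, by 0.3 kcal/mol, which counts as about the same. Going from the gas phase to a conductor-like polarizable continuum model of toluene at B3LYP-D3(BJ)/def2-SVP, in electronic energy, moves the barrier, counted from the reactant at its lowest located minimum, by 0.1 kcal/mol, which counts as about the same. Going from the gas phase to the SMD (solvation model based on density) continuum model of toluene at B3LYP-D3(BJ)/def2-SVP, in electronic energy, moves the barrier, counted from the reactant at its lowest located minimum, by 0.2 kcal/mol, which counts as about the same.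

The step ends in dinitrogen and the azine ring. The path shows a reaction energy in electronic energy between the minima at the two ends of the path at B3LYP-D3(BJ)/def2-SVP in the gas phase that comes to -34.9 kcal/mol. It also shows a reaction energy in electronic energy between the minima at the two ends of the path at ωB97M-V/def2-TZVP//B3LYP-D3(BJ)/def2-SVP in the gas phase that comes to -37.3 kcal/mol. The products yield a reaction energy in electronic energy between the separate, relaxed molecules of the two sides at ωB97M-V/def2-TZVP//B3LYP-D3(BJ)/def2-SVP in the gas phase that comes to -36.7 kcal/mol. The blind forecast of -42.0 kcal/mol for the reaction energy in electronic energy between the separate, relaxed molecules of the two sides at ωB97M-V/def2-TZVP//B3LYP-D3(BJ)/def2-SVP in the gas phase lies 5.3 kcal/mol under the calculated value.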